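Bonds to account for in `N#CC[N:1]=[N+:2]=[N-:6].CCOC(=O)[C:5]#[CH:8]>>CCOC(=O)[c:5]1[n:6][n:2][n:1](CC#N)[cH:8]1`: N1-C8 and N6-C5 are the two to make, nothing is broken outright, and N1-N2, N2-N6 and C8-C5 keep their atoms joined and give up bond order.

The step drawn here, read from left to right, is a 1,3-dipolar cycloaddition of an azide to an alkyne.

Sorting out the partners. The azide `N#CC[N:1]=[N+:2]=[N-:6]` is a chain of three nitrogens, with N1-N2 and N2-N6 both drawn as double bonds. N1 is neutral as drawn, N2 carries the formal plus charge and N6 the formal minus charge. N1 bears a cyanomethyl group, a methylene joined to a cyano group, and N6 is the bare end of the chain. The alkyne `[CH:8]#[C:5]C(=O)OCC` has C5 and C8 joined by a triple bond. C8 is the terminal carbon and bears one hydrogen, and C5 bears an ethyl ester group through its carbonyl carbon.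

The pairing comes straight from the labels: the substituted nitrogen N1 meets the hydrogen-bearing carbon C8, and the bare end N6 meets the ester-bearing carbon C5. At the saddle point the reacting atoms N1, N2, N6, C5 and C8 form a ring of five atoms. The cyano group and the ethyl ester stay out of it: none of their bonds is among those that change.

What is new in the product `CCOC(=O)[c:5]1[cH:8][n:1](CC#N)[n:2][n:6]1` is a five-membered ring of three nitrogens and two carbons, closed by N1-C8 and N6-C5. In it N1 bears the cyanomethyl group, C5 the ester and C8 its hydrogen, and no formal charges are left.

Both barriers are electronic energies in the gas phase, counted from the separated molecules, on geometries from B3LYP-D3(BJ)/def2-SVP.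

Between B3LYP-D3(BJ)/def2-SVP and ωB97M-V/def2-TZVP this step's barrier moves by +5.3 kcal/mol: from 11.4 kcal/mol to 16.7 kcal/mol. That move has a median of +5.8 kcal/mol in its class (125 steps computed alike) and runs from +5.1 kcal/mol to +6.7 kcal/mol in eight of ten: this step lies inside that span. A next step of this class computed alike: its barrier at B3LYP-D3(BJ)/def2-SVP plus the class's median, give or take 0.9 kcal/mol, is what to expect at ωB97M-V/def2-TZVP: it held in eight of ten or more of these steps. For this step too the sum came within the allowance: 17.2 kcal/mol, 0.5 kcal/mol from its barrier at ωB97M-V/def2-TZVP.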